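The 1,3-dioxolan-2-yl member: `C[C:6](=[O:10])[C:1](C1OCCO1)=[C:2]=[O:7].C[CH:3]=[O:8]>>C[C:6]1=[C:1](C2OCCO2)[C:2](=[O:7])[O:8][C@@H:3](C)[O:10]1`. The propyl member: `CCC[C:1](=[C:2]=[O:7])[C:6](C)=[O:10].C[CH:3]=[O:8]>>CCC[C:1]1=[C:6](C)[O:10][C@H:3](C)[O:8][C:2]1=[O:7]`.

The pair shown is made of two reactions of a single class: each time, from left to right as drawn, a [4+2] cycloaddition of an alpha-oxoketene with a carbonyl compound to a 1,3-dioxin-4-one.

One swap separates the two drawings: the group on C1 is a 1,3-dioxolan-2-yl ring in the 1,3-dioxolan-2-yl member and a propyl chain in the propyl member. The left-hand side of each reaction holds two molecules. One is the alpha-oxoketene, in which C1 carries the group, has a double bond to C2 and a single bond to C6, the carbon of the ketone carbonyl O10-C6. The other is the carbonyl compound with its carbonyl C3-O8, the same partner for both members. The right-hand side holds one molecule, a six-membered ring made of O10, C6, C1, C2, O8 and C3, with O7 outside the ring as the carbonyl oxygen on C2. In both members, two bonds form: O10-C3 and C2-O8. O10-C6, C1-C2 and C3-O8 each drop to a single bond, and C6-C1 rises to a double bond. The changed group sits directly on C1, an atom whose bonds change, on both sides: on the left C1 stands between C2 and C6, on the right it is a ring atom between the same two. The attachment is through the ring carbon flanked by two oxygens in the 1,3-dioxolan-2-yl member and through a methylene end in the propyl member.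

Two reaction energies within 1.0 kcal/mol of each other are too close to call; otherwise the more negative one is named as the lower; right-hand side less left-hand side, taken between the separate, relaxed molecules of the two sides: that is either member's reaction energy; the four numbers rest on the structures optimised at B3LYP-D3(BJ)/def2-SVP; the four reaction energies are electronic energies, computed for the gas phase.

At B3LYP-D3(BJ)/def2-SVP the reaction energy of the 1,3-dioxolan-2-yl member is -34.6 kcal/mol and that of the propyl member -34.1 kcal/mol: too close to call, the difference being 0.5 kcal/mol.

At B3LYP-D3(BJ)/def2-TZVP, -27.2 kcal/mol is computed as the reaction energy of the 1,3-dioxolan-2-yl member, -26.1 kcal/mol as that of the propyl member: the 1,3-dioxolan-2-yl member is lower in reaction energy by 1.1 kcal/mol.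

On paper, the propyl member's reaction forwards and the 1,3-dioxolan-2-yl member's backwards add up to an exchange, whose energy is the propyl member's reaction energy less the 1,3-dioxolan-2-yl member's.

Between B3LYP-D3(BJ)/def2-SVP and B3LYP-D3(BJ)/def2-TZVP the shifts in reaction energy are +7.4 kcal/mol for the 1,3-dioxolan-2-yl member, +8.0 kcal/mol for the propyl member; that takes the difference from +0.5 kcal/mol to +1.1 kcal/mol: a change of 0.6 kcal/mol.

In this class, where 824 pairs of 468 reactions are counted, the median sizes are 7.5 kcal/mol for the shift of a reaction energy and 0.5 kcal/mol for the change of a difference; in eight pairs out of ten the change stays at 1.0 kcal/mol or less; a lower member can be named at B3LYP-D3(BJ)/def2-SVP in 551 pairs: at B3LYP-D3(BJ)/def2-TZVP the same member is lower in 502, the other in none, and the call is too close in 49; the pairs counted for the class include this pair.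

In the case of one more pair from this class, the difference at B3LYP-D3(BJ)/def2-TZVP can be put equal to the one at B3LYP-D3(BJ)/def2-SVP, a rule that is off by 1.0 kcal/mol or less eight times out of ten; the lower member stays the lower in 502 of 551 pairs that can be ranked; for a single reaction energy the median shift is 7.5 kcal/mol: at least twice a difference's 0.5 kcal/mol; the counts compare one setting with the other and give no verdict on either level.

Held against that rule, this pair's difference changes by 0.6 kcal/mol, within the rule's 1.0 kcal/mol; no ranking can be given at B3LYP-D3(BJ)/def2-SVP; at B3LYP-D3(BJ)/def2-TZVP the 1,3-dioxolan-2-yl member is the lower.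

How often such an estimate holds was counted on some computed cases of the class; for further cases it may hold less often.

The reaction energies are better taken from ωB97M-V/def2-TZVP, which on the same geometries gives -33.3 kcal/mol for the 1,3-dioxolan-2-yl member and -33.3 kcal/mol for the propyl member. By those values the two reaction energies are too close to rank.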